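The forecaster in this case could see the two structures, the bonds that change, the level and the medium, and it could see no number of the calculation. Its barrier, its lengths and its view of the transition state had to come from the drawing alone.

The reaction as drawn is `[N-:3]=[N+:5]=[O:4].COC(=O)c1ccc([C:8]#[CH:2])cc1>>COC(=O)c1ccc(-[c:8]2[n:3][n:5][o:4][cH:2]2)cc1`. The step drawn here, read from left to right, is a 1,3-dipolar cycloaddition of nitrous oxide to an alkyne. Partner A is `[N-:3]=[N+:5]=[O:4]`, which bears N3, O4 and N5, and partner B is `[CH:2]#[C:8]c1ccc(C(=O)OC)cc1`, which bears C2 and C8. As drawn, N5 carries the positive formal charge and N3 the negative one, and O4 is doubly bonded to N5. The triple bond of partner B lies between C2 and C8. C8 is joined to the benzene ring, C2 bears the hydrogen, and the ester group stands para to the alkyne. Two bonds form, N3-C8 and O4-C2, and the product has a ring of five atoms: C2, C8, N3, N5 and O4.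

The forecaster judged nitrous oxide a weak dipole. It reasoned that a great deal of its linear stabilization would be given up as it bent. The forecaster thought its frontier orbitals low-lying and poorly matched to a simple alkyne. The ester group should lower the unoccupied orbital of the alkyne somewhat, and the aryl group should help at C8. The forecaster concluded that these effects would reduce the difficulty without removing it. The forecaster reasoned that N3 would be the more nucleophilic end of the dipole, which is probably mistaken, since in nitrous oxide that end is usually taken to be the oxygen. It reasoned that C8 would best accommodate bond formation, which is probably also mistaken, since such an arylalkyne normally bonds more readily at its terminal carbon, C2. The forecaster inferred that N3-C8 would be the more advanced bond, with a shorter separation than O4-C2. The forecaster judged that the demanding reorganization of the dipole would place the transition state near the middle of the path.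

Turning to the computed quantities, the level is ωB97M-V/def2-TZVP//B3LYP-D3(BJ)/def2-SVP in the gas phase, the energies are given in electronic energy and a barrier is counted from the separated molecules, unless something else is named. The frontier orbitals of the separated molecules come next: partner A has the HOMO of partner A at -9.4 eV at B3LYP-D3(BJ)/def2-SVP and the LUMO of partner A at -0.5 eV at B3LYP-D3(BJ)/def2-SVP. Partner B has the HOMO of partner B at -6.8 eV at B3LYP-D3(BJ)/def2-SVP and the LUMO of partner B at -1.9 eV at B3LYP-D3(BJ)/def2-SVP. The gap from the HOMO of partner A to the LUMO of partner B at B3LYP-D3(BJ)/def2-SVP, 7.5 eV, is larger than the gap from the HOMO of partner B to the LUMO of partner A at B3LYP-D3(BJ)/def2-SVP, 6.3 eV.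

The next question is what each partner pays for its change of shape, and what the two distorted partners return. The electronic distortion energy of partner B at B3LYP-D3(BJ)/def2-SVP in the gas phase, 10.9 kcal/mol, is smaller than that of partner A, 29.4 kcal/mol. The 29.4 kcal/mol of electronic energy to distort partner A, the 10.9 kcal/mol of electronic energy to distort partner B and the electronic interaction energy of -15.6 kcal/mol between them add up to the barrier of 24.7 kcal/mol in electronic energy above the separated molecules at B3LYP-D3(BJ)/def2-SVP in the gas phase. For the climb itself, the calculation gives a barrier of 29.8 kcal/mol at ωB97M-V/def2-TZVP//B3LYP-D3(BJ)/def2-SVP in the gas phase, in electronic energy, above the separated molecules. The blind forecast of 28.0 kcal/mol for the barrier in electronic energy above the separated molecules at ωB97M-V/def2-TZVP//B3LYP-D3(BJ)/def2-SVP in the gas phase turned out 1.8 kcal/mol too low, which counts as a hit. The step as a whole comes with a reaction energy of -45.0 kcal/mol at ωB97M-V/def2-TZVP//B3LYP-D3(BJ)/def2-SVP in the gas phase, in electronic energy, between the separate, relaxed molecules of the two sides.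

The geometry of the path remains. The path runs in one stage. The closed ring has O4-C2 measuring 1.33 Å at the product end of the path and N3-C8 measuring 1.38 Å. For the nitrogen-carbon contact at the saddle point, the optimised structure has N3-C8 measuring 2.08 Å at the transition state. The forecast of 2.15 Å for N3-C8 turned out 0.07 Å too long, which counts as a hit. The carbon-oxygen contact in the same structure has O4-C2 measuring 2.09 Å. The forecast of 2.35 Å for O4-C2 turned out 0.26 Å too long.

Lengths alone leave open how far the electrons have moved. For that question, by bond order is meant the Wiberg bond order in the IAO basis, at B3LYP-D3(BJ)/def2-SVP. The bond order of O4-C2 at the transition state, 0.31, and that of N3-C8, 0.35, are about the same. Among the bonds present in the reactants, the saddle point shows an O4-N5 bond order of 1.43 at the transition state, an N5-N3 bond order of 2.14 and a C2-C8 bond order of 2.42. N3-C8 has covered 29% of the way to its product bond order, and O4-C2 has covered 25% of the way to its product bond order. At the transition state, N3-C8 and O4-C2 are about equally far along. On average the two forming bonds stand at 27% of their change in bond order at the transition state. The blind forecast that the transition state would be central does not hold: this is an early transition state.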